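`CCC(=O)C[CH2:6][C:9](C)(C)[Se@@:2](C)=[O:4]`

What sits on the reacting atoms? C9 carries two methyl groups and Se2, and Se2 carries a methyl group and the oxygen O4. The neighbouring C6 carries H6 and, through one methylene group, the ketone. The step as drawn is `CCC(=O)C[CH2:6][C:9](C)(C)[Se@@:2](C)=[O:4]>>CCC(=O)C[CH:6]=[C:9](C)C.C[Se:2][OH:4]`.

The step drawn here, read from left to right, is a selenoxide syn elimination.

Which bonds have to change? H6-C6 breaks, C9-Se2 breaks, H6-O4 forms, Se2-O4 drops to a single bond, and C6-C9 rises to a double bond.

What could be expected before any calculation? The forecaster reasoned that O4 should act as an internal base on H6. It expected the carbon-selenium bond to be weak and the selenium-oxygen bond to be polarised enough for a basic oxygen. The forecaster reasoned that the new alkene between C6 and C9 should compensate for the bonds that break. It concluded that this elimination should be facile. The forecaster judged that the bonds made on the right should outweigh those lost on the left. It concluded that the step should run downhill in electronic energy.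

Those are claims, and a claim needs a number. Before any number can be trusted, one has to know what it counts. Here the level is ωB97M-V/def2-TZVP//B3LYP-D3(BJ)/def2-SVP in the gas phase, energies are told in electronic energy and a barrier is measured from the reactant at its lowest located minimum, save where something else is named. On that footing the calculation finds a 24.4 kcal/mol barrier at ωB97M-V/def2-TZVP//B3LYP-D3(BJ)/def2-SVP in the gas phase, in electronic energy, above the reactant at its lowest located minimum.

The blind forecast of 17.0 kcal/mol for the barrier in electronic energy above the reactant at its lowest located minimum at ωB97M-V/def2-TZVP//B3LYP-D3(BJ)/def2-SVP in the gas phase proved 7.4 kcal/mol too low.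

Is the electronic figure the one to carry forward? Nuclear motion has to be asked about next. Next in line comes a 20.4 kcal/mol barrier at ωB97M-V/def2-TZVP//B3LYP-D3(BJ)/def2-SVP in the gas phase, in electronic energy with zero-point energy, above the reactant at its lowest located minimum. Then the step shows a 20.7 kcal/mol barrier at ωB97M-V/def2-TZVP//B3LYP-D3(BJ)/def2-SVP in the gas phase, in enthalpy, above the reactant at its lowest located minimum.

What about free energy? Here the step has a 17.9 kcal/mol barrier at ωB97M-V/def2-TZVP//B3LYP-D3(BJ)/def2-SVP in the gas phase, in free energy (harmonic, 1 atm), above the reactant at its lowest located minimum. How much rests on the handling of the low modes? That treatment yields a 19.1 kcal/mol barrier at ωB97M-V/def2-TZVP//B3LYP-D3(BJ)/def2-SVP in the gas phase, in free energy (low modes after Grimme, 1 atm), above the reactant at its lowest located minimum.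

One more choice remains open. A standard state is the reference concentration or pressure to which a free energy refers each species. On the molar footing the harmonic treatment comes to a 17.9 kcal/mol barrier at ωB97M-V/def2-TZVP//B3LYP-D3(BJ)/def2-SVP in the gas phase, in free energy (harmonic, 1 M), above the reactant at its lowest located minimum. With the low modes handled after Grimme, the molar figure is a 19.1 kcal/mol barrier at ωB97M-V/def2-TZVP//B3LYP-D3(BJ)/def2-SVP in the gas phase, in free energy (low modes after Grimme, 1 M), above the reactant at its lowest located minimum.

Where does the count start? Everything so far starts from the reactant at its lowest located minimum. The minimum at the reactant end of the path is a starting point of its own, and from it the calculation has a 21.9 kcal/mol barrier at ωB97M-V/def2-TZVP//B3LYP-D3(BJ)/def2-SVP in the gas phase, in electronic energy, above the minimum at the reactant end of the path.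

Where does the step lead? The step delivers a 0.6 kcal/mol reaction energy at ωB97M-V/def2-TZVP//B3LYP-D3(BJ)/def2-SVP in the gas phase, in electronic energy, between the separate, relaxed molecules of the two sides.

The blind forecast of -12.0 kcal/mol for the reaction energy in electronic energy between the separate, relaxed molecules of the two sides at ωB97M-V/def2-TZVP//B3LYP-D3(BJ)/def2-SVP in the gas phase proved 12.6 kcal/mol too low.

The path yields a -8.5 kcal/mol reaction energy at ωB97M-V/def2-TZVP//B3LYP-D3(BJ)/def2-SVP in the gas phase, in electronic energy, between the minima at the two ends of the path. The step also shows a -11.2 kcal/mol reaction energy at B3LYP-D3(BJ)/def2-SVP in the gas phase, in electronic energy, between the minima at the two ends of the path.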